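Two bonds have to be made in `CC(=O)[C:7]#[N+:2][O-:3].C[C:6](C(F)(F)F)=[CH2:1]>>CC(=O)[C:7]1=[N:2][O:3][CH2:1][C@:6]1(C)C(F)(F)F`: C7-C6 and O3-C1. As drawn, from left to right, this step is a 1,3-dipolar cycloaddition of a nitrile oxide to an alkene. Nothing has to be broken outright; what goes is multiple-bond character. C7-N2 is a triple bond on the left and a double bond on the right, and C6-C1 drops to a single bond. Now the molecules. The nitrile oxide `CC(=O)[C:7]#[N+:2][O-:3]` is a chain of C7, N2 and O3, with the formal plus on N2 and the formal minus on O3, and C7 carries an acetyl group. The alkene `[CH2:1]=[C:6](C)C(F)(F)F` has two different ends: C1 is a methylene end, and C6 carries a methyl group and a trifluoromethyl group. Note the pairing: the oxygen end of the nitrile oxide goes onto the methylene end, and the carbon end goes onto the substituted alkene carbon. The product `CC(=O)[C:7]1=[N:2][O:3][CH2:1][C@:6]1(C)C(F)(F)F` is an isoxazoline, a neutral five-membered ring of C7, N2, O3, C1 and C6, with no formal charges left. In it, C6 is a stereocentre bonded to four different groups: the methyl group, the trifluoromethyl group, C1 and C7. One configuration is drawn there.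

The two levels differ in how the energy is computed, not in the structures: the geometries are those of B3LYP-D3(BJ)/def2-SVP; electronic energies in the gas phase are used throughout; by reaction energy is meant the difference between the separate, relaxed molecules of the two sides. This step's reaction energy reads -47.6 kcal/mol at M06-2X/def2-TZVP and -50.8 kcal/mol at ωB97M-V/def2-TZVP; the shift is -3.2 kcal/mol. In this class, with 1,539 steps counted, the shift has a median of -4.3 kcal/mol, eight of ten from -5.1 kcal/mol to -3.3 kcal/mol; among those counted, this step lies over that span. Given a further step of the class, the reaction energy at ωB97M-V/def2-TZVP is estimated as the one at M06-2X/def2-TZVP less 4.3 kcal/mol, with a margin of 1.0 kcal/mol, that span's farthest reach from its median; such a margin covers the move from one level to the other and says nothing of the error left at the second. Applied to this step, the rule turns -47.6 kcal/mol into -51.9 kcal/mol (less 4.3 kcal/mol); at ωB97M-V/def2-TZVP the calculation gives -50.8 kcal/mol; the difference, 1.1 kcal/mol, is outside the margin.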